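What could the forecaster see, and what could it not? It had the drawn structures and the two bonds that change, in this reaction: `C1CCCN1C([C@@H]1[N:3](CCC[CH2:7][Br:9])C[C@@H](C1)c1ccccc1)=O>>C1[C@H](C[N+:3]2([C@H]1C(N1CCCC1)=O)CCC[CH2:7]2)c1ccccc1.[Br-:9]`. It had no energy and no distance. As drawn, the step is a cyclisation in which an amine displaces bromide from its own chain. In the reactant N3 sits in a ring and carries a chain of four carbons, and the terminal carbon of that chain, C7, bears Br9. In the product N3 bears a formal positive charge, the new bond N3-C7 closes a second ring on that nitrogen, and Br9 stands apart as bromide.

What should such a step cost? The forecaster reasoned that a neutral molecule must part into a cation and an anion, with nothing in the gas phase to carry the developing charges. That should cost energy. It judged bromide a good leaving group and C7 an open primary carbon; both should lower the cost. A bent approach at C7 should add some energy, since the tether cannot quite allow a collinear line. The amide group should slightly weaken N3 as a nucleophile, while the carbonyl dipole might ease the departing bromide. The ion pair should stay tightly bound at the transition state, which should limit the total. As for the geometry, the forecaster argued that charge separation would need C7-Br9 to stretch. It pictured N3-C7 as fairly short at the transition state. That bond should stay clearly longer than in the product, since the ring constraint should keep the geometry bent.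

Now the numbers have to speak. The scale is gas-phase electronic energy, from the minimum at the start of the path. Coordinates and energies were computed with a neural network potential named OrbMol v2.

What separates the two sides in energy? The calculation arrives at a reaction energy of -9.0 kcal/mol between the path's two minima, with the products together as an ion pair. And how high is the saddle point? The step faces a barrier of 22.2 kcal/mol. The blind forecast of 23.0 kcal/mol for the barrier was 0.8 kcal/mol too high. One starting conformer lies behind the barrier.

The next thing to ask about is the bonding at the saddle point. Wiberg bond orders come from GFN2-xTB. The two changing bonds show an N3-C7 bond order of 0.34 at the saddle and a C7-Br9 bond order of 0.54.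

Those are orders; what of the distances? For the new bond, the optimised structures have N3-C7 measuring 1.53 Å at the end of the path and N3-C7 measuring 2.03 Å at the transition state. The guess of 2.05 Å for N3-C7 ended up 0.02 Å too long. How stretched is the bond that is lost? Here the computed geometries show C7-Br9 measuring 1.96 Å at the reactant end of the path and C7-Br9 measuring 2.50 Å in the transition structure. The forecast of 2.55 Å for C7-Br9 ended up 0.05 Å too long. The potential imitates ωB97M-V in def2-TZVPD.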